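Three bonds have to change in `C[Si](C)(C)OC[C:3]#[CH:8].C1CO[BH:5]O1>>C[Si](C)(C)OC[C:3](=[CH2:8])[B:5]1OCCO1`: C3-B5 and C8-H5 form, and B5-H5 breaks. As drawn, from left to right, this step is a hydroboration of an alkyne by a free monomeric borane, boron and hydrogen adding to one side over four centres. Four atoms, C3, C8, B5 and H5, stand at the centre of the drawn changes. In `[CH:8]#[C:3]CO[Si](C)(C)C`, C8 is the terminal alkyne carbon with its own hydrogen, and C3 is the inner alkyne carbon, joined to the methylene group that leads through oxygen to the trimethylsilyl group. The other reactant, `[BH:5]1OCCO1`, is a five-membered ring. Both ring oxygens are bonded to B5, which also carries H5. In the product `[CH2:8]=[C:3](CO[Si](C)(C)C)[B:5]1OCCO1`, B5 is bonded to C3, the former H5 is bonded to C8, and C3-C8 is drawn as a double bond. The methylene group, its oxygen and the trimethylsilyl group are drawn alike on both sides of the arrow.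

How high does the saddle point between these two ends lie? How far does that height depend on the method used to evaluate the energy of fixed structures? What does a continuum solvent do to it? A barrier is a difference between two energies, and each number here names its kind of energy, its zero, its level and its medium.

Throughout, energies are given in electronic energy at ωB97M-V/def2-TZVP//B3LYP-D3(BJ)/def2-SVP in the gas phase and a barrier is counted from the separated molecules, unless something else is named. The optimised saddle point defines a 31.3 kcal/mol barrier at ωB97M-V/def2-TZVP//B3LYP-D3(BJ)/def2-SVP in the gas phase, in electronic energy, above the separated molecules. One saddle point, with its geometry held, carries several such numbers. Side by side, the barrier in electronic energy above the separated molecules in the gas phase, always with the saddle point and the minima on both sides as optimised at B3LYP-D3(BJ)/def2-SVP, comes to 27.2 kcal/mol at B3LYP-D3(BJ)/def2-SVP, 34.0 kcal/mol at B3LYP-D3(BJ)/def2-TZVP, 20.6 kcal/mol at PBE0-D3(BJ)/def2-SVP, 31.5 kcal/mol at ωB97X-D/def2-TZVP and 31.3 kcal/mol at ωB97M-V/def2-TZVP. Each of the other levels can also be read against the level that supplied the geometries. Where only the basis set differs, set against B3LYP-D3(BJ)/def2-SVP, B3LYP-D3(BJ)/def2-TZVP//B3LYP-D3(BJ)/def2-SVP raises the barrier, counted from the separated molecules, by 6.8 kcal/mol; both barriers are in electronic energy in the gas phase. Where only the functional differs, set against B3LYP-D3(BJ)/def2-SVP, PBE0-D3(BJ)/def2-SVP//B3LYP-D3(BJ)/def2-SVP lowers the barrier, counted from the separated molecules, by 6.6 kcal/mol; both barriers are in electronic energy in the gas phase. Where both differ, set against B3LYP-D3(BJ)/def2-SVP, ωB97X-D/def2-TZVP//B3LYP-D3(BJ)/def2-SVP raises the barrier, counted from the separated molecules, by 4.3 kcal/mol; both barriers are in electronic energy in the gas phase.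

Last come two continuum models for each of two solvents. For acetonitrile, going from the gas phase to a conductor-like polarizable continuum model of acetonitrile at B3LYP-D3(BJ)/def2-SVP, in electronic energy, raises the barrier, counted from the separated molecules, by 1.2 kcal/mol. The second model of that solvent is the next case: going from the gas phase to the SMD (solvation model based on density) continuum model of acetonitrile at B3LYP-D3(BJ)/def2-SVP, in electronic energy, raises the barrier, counted from the separated molecules, by 1.3 kcal/mol. For toluene, going from the gas phase to a conductor-like polarizable continuum model of toluene at B3LYP-D3(BJ)/def2-SVP, in electronic energy, moves the barrier, counted from the separated molecules, by 0.6 kcal/mol: the two values count as about the same. The second model of toluene completes the set: going from the gas phase to the SMD (solvation model based on density) continuum model of toluene at B3LYP-D3(BJ)/def2-SVP, in electronic energy, moves the barrier, counted from the separated molecules, by 0.6 kcal/mol: the two values count as about the same.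

Where does the path lead once the saddle point is passed? The step has a reaction energy of -45.4 kcal/mol at ωB97M-V/def2-TZVP//B3LYP-D3(BJ)/def2-SVP in the gas phase, in electronic energy, between the minima at the two ends of the path. The path has a reaction energy of -46.7 kcal/mol at B3LYP-D3(BJ)/def2-SVP in the gas phase, in electronic energy, between the minima at the two ends of the path.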